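What happens to the atoms in this step, and how much does its barrier depend on the calculation behind it?

Start with the drawing, `O=[CH:3][O:6]N[CH:5]=[O:9]>>O=[CH:3][O:9][C@@H:5]1N[O:6]1`. C3 is a formyl carbon, with a hydrogen and a carbonyl oxygen, and its third bond goes to O6. O6 links it to the nitrogen, which bears one hydrogen. That nitrogen holds the second formyl carbon, C5, with its own hydrogen and its double bond to O9. What changes in this step is this: two carbon-oxygen bonds form, a carbon-oxygen bond breaks and a carbon-oxygen double bond becomes a single bond; the class of this step holds steps that start from one molecule, taken from two public data sets and computed anew, that share one pattern of such changes with it. The sorting looks at the changing bonds and at which of them share an atom, at nothing beyond in the molecule; the members hold up to 10 non-hydrogen atoms.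

Now the same changes by their labels. C5-O6 forms and closes a new ring of three atoms, made of C5, the nitrogen and O6: the product is an oxaziridine. C3-O6 breaks, C3-O9 forms, and C5-O9 drops to a single bond. At the saddle point the reacting atoms C3, O6, C5 and O9 form a ring of four atoms. In the product, O9 carries the formyl group of C3 and ties it to the ring. O6 has C5 and the nitrogen as its two neighbours, and C5 is a saturated carbon with four single bonds: to its hydrogen, the nitrogen, O6 and O9.

Gas phase, electronic energies, barriers from the minimum at the reactant end of the path; the geometries come from B3LYP-D3(BJ)/def2-SVP. 67.7 kcal/mol at B3LYP/def2-SVP, 67.5 kcal/mol at B3LYP-D3(BJ)/def2-SVP: this step's barrier moves by -0.2 kcal/mol between the two. In its class, 72 steps computed alike, the same change comes to -0.2 kcal/mol in the median and to between -0.8 kcal/mol and +0.4 kcal/mol in eight of ten: this step lies inside that span. In the median the class hardly moves, by -0.2 kcal/mol: what matters is the allowance; for a next step computed alike expect the barrier at B3LYP-D3(BJ)/def2-SVP within 0.6 kcal/mol of its barrier at B3LYP/def2-SVP plus the class's median: eight of ten or more of the counted steps lay inside. With nothing added this step's barriers at B3LYP/def2-SVP and at B3LYP-D3(BJ)/def2-SVP lie 0.2 kcal/mol apart; once the median is added the distance is 0.0 kcal/mol (the sum: 67.5 kcal/mol): within the allowance. This step belongs to the 72 steps counted.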